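`C[C:8]#[N+:1][CH2-:4].C/[CH:6]=[CH:3]/C1OCCO1`

Question: how high is the barrier of the step below, and by how much does that number differ from one level of theory to the next?

In the first molecule, a methyl group sits on C8, which is bonded to N1, the atom with the formal positive charge; the other neighbour of N1 is C4, a methylene end with the formal negative charge. In the second molecule, C6 and C3 share the double bond: C6 bears a methyl group, and C3 bears a five-membered ring that holds two oxygen atoms.

As drawn, the step reads `C[C:8]#[N+:1][CH2-:4].C/[CH:6]=[CH:3]/C1OCCO1>>C[C:8]1=[N:1][CH2:4][C@H:3](C2OCCO2)[C@H:6]1C`.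

As drawn, from left to right, this step is a 1,3-dipolar cycloaddition of a nitrile ylide to an alkene.

C8-C6 and C4-C3 are the two new bonds, C6-C3 drops to a single bond, C8-N1 drops from a triple to a double bond, and the product has a five-membered ring made up of C8, N1, C4, C3 and C6.

The saddle point and the minima on both sides were optimised at B3LYP-D3(BJ)/def2-SVP, and every other level is a single point on those geometries. How high is the saddle point above the starting molecules, and what energy separates the two sides?

The setting, unless another is named: electronic energy, B3LYP-D3(BJ)/def2-SVP, the gas phase, with a barrier measured from the separated molecules.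

The calculation arrives at a barrier that comes to 2.9 kcal/mol above the separated molecules, in electronic energy at B3LYP-D3(BJ)/def2-SVP in the gas phase. For the whole step it has a reaction energy that comes to -73.4 kcal/mol between the separate, relaxed molecules of the two sides, in electronic energy at B3LYP-D3(BJ)/def2-SVP in the gas phase.

What does a change of basis set alone give? Here the step shows a barrier that comes to 4.7 kcal/mol above the separated molecules, in electronic energy at B3LYP-D3(BJ)/def2-TZVP//B3LYP-D3(BJ)/def2-SVP in the gas phase. Its two sides stand at a reaction energy that comes to -68.2 kcal/mol between the separate, relaxed molecules of the two sides, in electronic energy at B3LYP-D3(BJ)/def2-TZVP//B3LYP-D3(BJ)/def2-SVP in the gas phase. Going from B3LYP-D3(BJ)/def2-SVP to B3LYP-D3(BJ)/def2-TZVP//B3LYP-D3(BJ)/def2-SVP, in electronic energy in the gas phase, raises the barrier, counted from the separated molecules, by 1.8 kcal/mol.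

Next in line is B3LYP/6-31G(d). This name carries a barrier that comes to 8.6 kcal/mol above the separated molecules, in electronic energy at B3LYP/6-31G(d)//B3LYP-D3(BJ)/def2-SVP in the gas phase. Across the step there is a reaction energy that comes to -68.8 kcal/mol between the separate, relaxed molecules of the two sides, in electronic energy at B3LYP/6-31G(d)//B3LYP-D3(BJ)/def2-SVP in the gas phase. Going from B3LYP-D3(BJ)/def2-SVP to B3LYP/6-31G(d)//B3LYP-D3(BJ)/def2-SVP, in electronic energy in the gas phase, raises the barrier, counted from the separated molecules, by 5.7 kcal/mol.

Two other levels remain, ωB97X-D/def2-TZVP and ωB97M-V/def2-TZVP. What do they give?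

The first assigns the step a barrier that comes to 6.9 kcal/mol above the separated molecules, in electronic energy at ωB97X-D/def2-TZVP//B3LYP-D3(BJ)/def2-SVP in the gas phase. It also yields a reaction energy that comes to -78.3 kcal/mol between the separate, relaxed molecules of the two sides, in electronic energy at ωB97X-D/def2-TZVP//B3LYP-D3(BJ)/def2-SVP in the gas phase. Going from B3LYP-D3(BJ)/def2-SVP to ωB97X-D/def2-TZVP//B3LYP-D3(BJ)/def2-SVP, in electronic energy in the gas phase, raises the barrier, counted from the separated molecules, by 4.0 kcal/mol.

The second assigns the step a barrier that comes to 5.6 kcal/mol above the separated molecules, in electronic energy at ωB97M-V/def2-TZVP//B3LYP-D3(BJ)/def2-SVP in the gas phase. Its value for the two sides is a reaction energy that comes to -80.1 kcal/mol between the separate, relaxed molecules of the two sides, in electronic energy at ωB97M-V/def2-TZVP//B3LYP-D3(BJ)/def2-SVP in the gas phase. Going from B3LYP-D3(BJ)/def2-SVP to ωB97M-V/def2-TZVP//B3LYP-D3(BJ)/def2-SVP, in electronic energy in the gas phase, raises the barrier, counted from the separated molecules, by 2.7 kcal/mol.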